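In `[H]/N=[C:4](/N)[C:6](=C)[C:9](N)=[O:8]>>[H]/N=[C:4](/N)[O:8][C:9](N)=[C:6]=C`, the bond to make is C4-O8 and the bond to break is C4-C6. In this step, as in every member of its class, a carbon-oxygen bond forms, a carbon-carbon bond breaks, a carbon-carbon single bond becomes a double bond and a carbon-oxygen double bond becomes a single bond; the members are steps that start from one molecule, all from two public data sets and recomputed here. Of a structure only the changing bonds, and which of them have an atom in common, decide on membership; 10 non-hydrogen atoms is the largest member's size.

What is the reactant? It is one open-chain molecule, and its backbone runs through three carbons, C4, C6 and C9. No ring is drawn in it.

What sits at each of these carbons? C4 carries a doubly bonded nitrogen with its hydrogen and an amino group, and its remaining bond goes to C6. C6 is the middle carbon of the backbone: a terminal methylene group is double-bonded to it, and single bonds join it to C4 and C9. C9 carries an amino group and the doubly bonded O8, and these make up an amide group.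

How are the reacting atoms placed? C4 and O8 stand three bonds apart in the reactant, along the path through C6 and C9. At the saddle point, C4, C6, C9 and O8 form a ring of four atoms.

What is new in the product? C9-C6 rises to a double bond and C9-O8 drops to a single bond. O8 now bridges C4 and C9, and C4 bears O8 where it bore C6. C6 bears two double bonds, one to C9 and one to its methylene carbon, as the centre of an allene unit.

One level throughout, B3LYP-D3(BJ)/def2-SVP, gas phase, geometries and harmonic frequencies included; in this class one molecule passes through the saddle point; each barrier is taken from the minimum at the reactant end of the path. No vibration is ever at rest; what all of them keep at absolute zero is the zero-point energy, and its change enters the barrier. A correction of -3.7 kcal/mol leads from this step's barrier of 78.6 kcal/mol in electronic energy to 74.9 kcal/mol with zero-point energy. 244 of this class's steps give a median correction of -2.4 kcal/mol; their middle four fifths span -3.3 kcal/mol to -1.3 kcal/mol; the step told here lies under that range. To estimate a further step of this class, take 2.4 kcal/mol off its electronic barrier and expect to be within 1.1 kcal/mol, as for at least four in five counted steps. Here: 76.2 kcal/mol with the median correction, 74.9 kcal/mol by the calculation: 1.3 kcal/mol apart, outside the margin.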